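Which bonds change, and between which atoms, in the step `C[C:5]([CH3:4])=[C:6](C)[CH-:8][N+:3]#[C:2]C1OCCO1>>C[C:5](=[CH2:4])/[C:6](C)=[CH:8]\[N:3]=[CH:2]\C1OCCO1`, and what sits at the reacting atoms? C2, the carbon that ends up holding H4, carries a five-membered dioxolane ring, joined through the ring carbon between the two oxygens, and has a triple bond to N3. N3 bears the positive formal charge. Its other neighbour, C8, bears the negative formal charge and one hydrogen. C8 is joined to C6, which carries a methyl group and has a double bond to C5. C5 carries two methyl groups, and C4, the carbon that holds H4, is one of them. The step drawn here, read from left to right, is a [1,6] shift of hydrogen from a methyl group, cis to the dipole on the far carbon of the vinyl group, to the nitrile carbon of a C-vinyl nitrile ylide, giving a 2-azatriene. H4-C2 forms and H4-C4 breaks, as H4 passes from C4 to C2. C4-C5 rises to a double bond, which makes C4 a methylene end with two hydrogens. C5-C6 drops to a single bond, and C6-C8 rises to a double bond. The triple bond at C2 is drawn as a double bond to N3 in the product, and that molecule carries no formal charge on N3 or C8. Barriers are heights above the reactant at its lowest located minimum; all barriers rest on electronic energies from B3LYP-D3(BJ)/def2-SVP; nothing was optimised in a solvent model: the gas-phase geometries are kept, and the energy in such a model is computed on them as they are. The barrier of this step is 13.2 kcal/mol in the gas phase, 13.6 kcal/mol in a conductor-like polarizable continuum model of toluene; the shift with the change of medium is +0.4 kcal/mol. Taking the 166 counted steps of the class together, this change of medium moves the barrier by +0.6 kcal/mol in the median; +0.4 kcal/mol to +0.8 kcal/mol covers eight of ten steps; this step is one of the counted; it lies at the lower edge of that span. With a further step of the class in view, the estimate of the barrier in the conductor-like model of toluene is the value in the gas phase plus 0.6 kcal/mol; that estimate has a margin of 0.2 kcal/mol (so far does the span reach from its median); no error of a continuum model is in that margin, only the spread of the shift. With this step's own numbers the rule reads 13.2 kcal/mol plus 0.6 kcal/mol, or 13.8 kcal/mol, and the calculation in the conductor-like model of toluene has 13.6 kcal/mol, a distance of 0.2 kcal/mol, inside the margin; with nothing added the gap would be 0.4 kcal/mol.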